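`c1ccc([C:5]#[N+:2][CH2-:8])cc1.FC(F)(F)C[C:9]#[CH:1]>>FC(F)(F)C[C:9]1=[CH:1][C:5](c2ccccc2)=[N:2][CH2:8]1`

`c1ccc([C:5]#[N+:2][CH2-:8])cc1.FC[C:9]#[CH:1]>>FC[C:9]1=[CH:1][C:5](c2ccccc2)=[N:2][CH2:8]1`

Taken from left to right as drawn, the one reaction is a 1,3-dipolar cycloaddition of a nitrile ylide to an alkyne and so is the other.

The trifluoromethyl member and the fluoro member share one partner on the left-hand side: the nitrile ylide with a phenyl group on C5, a positive formal charge on N2 and a negative formal charge on the methylene carbon C8. The other partner in each is a terminal alkyne, its triple bond running between C9 and C1, with hydrogen on C1 and a methylene carbon on C9. The right-hand side of each reaction is a single neutral five-membered ring containing one nitrogen atom. Two bonds form, the same in both members: C5-C1 and C8-C9. C1-C9, drawn triple on the left-hand side, is double on the right-hand side. The triple link between carbon and nitrogen in the ylide appears as a double link in the ring, and the formal charges on N2 and C8 are gone. The two members differ in the group carried by the methylene carbon on C9: a trifluoromethyl group in the trifluoromethyl member, a fluorine atom in the fluoro member. On the left-hand side, that methylene carbon is attached to the alkyne carbon C9; on the right-hand side, to the ring carbon C9. On each side, the methylene carbon separates the changed group from C9.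

The same structures, those optimised at B3LYP-D3(BJ)/def2-SVP, are used at both levels; lower means further towards the negative; at 1.0 kcal/mol or less apart, two reaction energies are too close to call; the four reaction energies are electronic energies, computed for the gas phase; both reaction energies are defined alike: the difference between the separate, relaxed molecules of the two sides, with the left-hand side subtracted.

Taken at M06-2X/def2-TZVP, the reaction energy is -93.1 kcal/mol in the trifluoromethyl member's case and -94.3 kcal/mol in the fluoro member's: the fluoro member is lower in reaction energy by 1.2 kcal/mol.

At ωB97M-V/def2-TZVP the trifluoromethyl member shows a reaction energy of -97.9 kcal/mol, the fluoro member one of -98.7 kcal/mol: a difference of 0.8 kcal/mol, too close to call.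

The fluoro member's reaction energy less the trifluoromethyl member's equals the energy of an exchange on paper, in which the fluoro member's reaction runs forwards and the trifluoromethyl member's backwards.

The shifts from M06-2X/def2-TZVP to ωB97M-V/def2-TZVP are -4.8 kcal/mol (the trifluoromethyl member) and -4.4 kcal/mol (the fluoro member); the difference between the two changes by 0.4 kcal/mol, from -1.2 kcal/mol to -0.8 kcal/mol.

From 187 reactions of this class 175 pairs were formed and counted: signs aside, the median is 4.8 kcal/mol for a reaction energy's shift and 0.3 kcal/mol for a difference's change, and 0.5 kcal/mol bounds the change in eight pairs out of ten; a lower member can be named at M06-2X/def2-TZVP in 96 pairs: at ωB97M-V/def2-TZVP the same member is lower in 85, the other in none, and the call is too close in 11; that count includes this pair.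

If a further pair from the class is to be judged, the difference at M06-2X/def2-TZVP serves as the estimate at ωB97M-V/def2-TZVP, to within 0.5 kcal/mol eight times out of ten; in 85 of the 96 ranked pairs the lower member stays the same; the 0.3 kcal/mol of a difference compares with 4.8 kcal/mol for a reaction energy on its own: at least double; the 0.5 kcal/mol reflects how the differences scatter, not how accurate either level is.

For this pair the rule is off by 0.4 kcal/mol, a miss within the 0.5 kcal/mol that covers eight pairs in ten; the fluoro member lies lower at M06-2X/def2-TZVP, while at ωB97M-V/def2-TZVP no lower member can be named.

How often such an estimate holds was counted on some computed cases of the class; for further cases it may hold less often.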